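`c1ccc([N-:1][N+:9]#[CH:2])cc1.CCC[C:4]#[N:8]`

Let us start at C4, the one position that changes from member to member: it carries a propyl group, a 1,3-dioxolan-2-yl group, a 3,5-difluorophenyl group or a 3-chlorophenyl group. We put the propyl member on the board as our model: `c1ccc([N-:1][N+:9]#[CH:2])cc1.CCC[C:4]#[N:8]>>CCC[c:4]1[n:1](-c2ccccc2)[n:9][cH:2][n:8]1`.

All four members share this core. C4 is the carbon of the cyano group and N8 is its nitrogen. In the other molecule, the terminal carbon C2 is bonded to N9, N9 is bonded to N1, and N1 carries a phenyl ring. Two bonds form, C2-N8 and N1-C4, and at the transition state the reacting atoms form a ring of five atoms. The product ring holds three nitrogens and two carbons.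

What differs between the members? The varied group is joined directly to C4, an atom that takes up a new bond. As drawn, the four fall into two pairs. In the propyl and 1,3-dioxolan-2-yl members a saturated carbon is joined to C4, and in the 1,3-dioxolan-2-yl member that carbon also bears two ring oxygens. In the other pair, a benzene ring is joined to C4, with fluorine at both meta positions in the 3,5-difluorophenyl member and chlorine at one in the 3-chlorophenyl member.

How high is the climb for each pair? Energies are given in electronic energy at ωB97M-V/def2-TZVP//B3LYP-D3(BJ)/def2-SVP in the gas phase and a barrier is counted from the separated molecules, unless something else is named. We take the saturated pair first: the barrier in electronic energy above the separated molecules at ωB97M-V/def2-TZVP//B3LYP-D3(BJ)/def2-SVP in the gas phase for the propyl member, 8.3 kcal/mol, is higher than that for the 1,3-dioxolan-2-yl member, 6.2 kcal/mol. Turning to the pair with benzene rings, the barrier in electronic energy above the separated molecules at ωB97M-V/def2-TZVP//B3LYP-D3(BJ)/def2-SVP in the gas phase for the 3,5-difluorophenyl member, 7.2 kcal/mol, and that for the 3-chlorophenyl member, 7.6 kcal/mol, are about the same. The four barriers cover a range of 2.1 kcal/mol between the lowest and the highest value of the barrier in electronic energy above the separated molecules at ωB97M-V/def2-TZVP//B3LYP-D3(BJ)/def2-SVP in the gas phase in the series.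

What else can we compare at the top of the climb? We need one convention here: by bond order is meant the Wiberg bond order in the IAO basis, by charge the IAO charge, at B3LYP-D3(BJ)/def2-SVP. Where on the path does the transition state stand? The transition state is early in all four members.

How far have the two new bonds come? C2-N8 stands at 23% of its change in bond order at the transition state of the propyl member, and N1-C4 stands at 13% of its change in bond order. We look next at the other saturated case: C2-N8 stands at 20% of its change in bond order at the transition state of the 1,3-dioxolan-2-yl member, and N1-C4 stands at 15% of its change in bond order. At the transition state of the 1,3-dioxolan-2-yl member, C2-N8 and N1-C4 are about equally far along. For the pair with benzene rings, C2-N8 stands at 24% of its change in bond order at the transition state of the 3,5-difluorophenyl member, and N1-C4 stands at 13% of its change in bond order. The chlorine case reads alongside it: C2-N8 stands at 24% of its change in bond order at the transition state of the 3-chlorophenyl member, and N1-C4 stands at 13% of its change in bond order.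

What charge does C4, the atom bearing the group, carry at that point? The saturated pair has 0.17 e on C4 at the transition state of the propyl member and 0.11 e on C4 at the transition state of the 1,3-dioxolan-2-yl member. The pair with benzene rings has 0.15 e on C4 at the transition state of the 3,5-difluorophenyl member and 0.15 e on C4 at the transition state of the 3-chlorophenyl member.

Now we compare the two sides of the arrow for each member. In rising order of the reaction energy in electronic energy between the separate, relaxed molecules of the two sides at ωB97M-V/def2-TZVP//B3LYP-D3(BJ)/def2-SVP in the gas phase: the 1,3-dioxolan-2-yl member, -86.1 kcal/mol; the 3,5-difluorophenyl member, -83.6 kcal/mol, and the 3-chlorophenyl member, -83.0 kcal/mol, about the same; the propyl member, -80.8 kcal/mol.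

Does the reaction energy go along with the barrier among these four?

Among the four members, in every pair that differs in both, the lower barrier in electronic energy above the separated molecules at ωB97M-V/def2-TZVP//B3LYP-D3(BJ)/def2-SVP in the gas phase goes with the lower reaction energy between the separate, relaxed molecules of the two sides.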